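The forecaster could see the two drawn structures, the list of bonds that change, and the method to be used; no energy, length or bond order of the calculation was available to it. The reactant is `C[C:2]1(C)N[C:4]1(O[C:7](O)=[O:3])[OH:9]` and the product is `C[C:2]1(C)N[C:4](=[O:9])O[C:7]1(O)[OH:3]`. In the reactant C2, the nitrogen and C4 make up a ring of three atoms. C2 carries two methyl groups. C4 carries the hydroxyl group O9-H9 and a further oxygen, which binds C7; C7 bears a hydroxyl group of its own and the doubly bonded O3. In the product the ring has five atoms: C2, the nitrogen, C4, the bridging oxygen and C7. Four bonds change as drawn. C2-C4 breaks and C2-C7 forms. O9-H9 breaks and O3-H9 forms. In addition C7-O3 drops to a single bond, and C4-O9 rises to a double bond. The reacting atoms C2, C4, O9, H9, O3 and C7 form a ring of six atoms at the transition state.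

The forecaster reasoned that one act would have to combine the shift of an alkyl carbon with a proton transfer over this ring of six. It reasoned that carbonyl character would have to vanish at C7 while it was built up at C4. The opening of the small ring and the two methyl groups on C2 were expected to ease the climb, but the forecaster judged that the coupling of all these changes would keep the barrier from being small. For the proton, the forecaster thought that O9 would become acidic as C4 took on carbonyl character, and that O3 would become basic as the carbon shift began. The proton was therefore expected to sit between the two oxygens, closer to O9 than to O3, and somewhat ahead of the heavy atoms. With the ring bond partly cleaved and the proton between its two partners, the forecaster concluded that the transition state should be central.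

The geometry of the saddle point comes first: the calculation gives C2-C4 at 1.80 Å and O9-H9 at 1.74 Å and C2-C7 at 2.42 Å and O3-H9 at 1.01 Å at the transition state. For what these distances mean in terms of bonding, the bond orders are of Wiberg's kind, in the IAO basis and the charges are IAO charges, at B3LYP-D3(BJ)/def2-SVP on the data set's geometries. On the proton transfer: O9-H9 has made 85% of its change in bond order at the transition state, and O3-H9 has made 84% of its change in bond order. On the two bonds of the carbon skeleton: C2-C4 has made 49% of its change in bond order, and C2-C7 has made 22% of its change in bond order. The two sets can be set side by side, since the bond order of O3-H9 at the transition state, 0.71, is larger than that of C2-C7, 0.19. The two carbon-oxygen bonds that change in order show a bond order of 1.18 for C7-O3 at the transition state and a bond order of 1.53 for C4-O9. Over all four bonds that form or break, the four forming and breaking bonds have made 60% of their change in bond order on average.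

The question of height remains, and for it a convention is needed: what follows is electronic energy at B3LYP-D3/TZVP in the gas phase wherever nothing else is named, with each barrier counted from the reactant as the data set optimised it on its own. The energies are the RGD1 data set's own, at B3LYP-D3/TZVP; the set assigned the saddle point to this reaction with a trained classifier and reports no path followed from it at a DFT level; bond orders and charges are ours, at B3LYP-D3(BJ)/def2-SVP on the data set's geometries. The data set lists this step in the opposite direction: the side told here as the reactant is the one that it lists as the product, and the barrier told here is counted from the data set's own energies of the saddle point and of that side. For the climb the calculation gives a barrier of 58.2 kcal/mol in electronic energy at B3LYP-D3/TZVP in the gas phase (above the reactant as the data set optimised it on its own). Between the two sides it gives a -29.7 kcal/mol reaction energy in electronic energy at B3LYP-D3/TZVP in the gas phase (between the molecules of the two sides, each as the data set optimised it on its own). The way back then has a reverse barrier of 87.9 kcal/mol in electronic energy at B3LYP-D3/TZVP in the gas phase (above the product as the data set optimised it on its own).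

The verdicts can now be taken item by item. On the barrier: the blind forecast of 38.0 kcal/mol for the barrier in electronic energy at B3LYP-D3/TZVP in the gas phase (above the reactant as the data set optimised it on its own) was 20.2 kcal/mol too low. On the bond of the proton to its old oxygen: the blind forecast of 1.15 Å for O9-H9 at the transition state was 0.59 Å too short. On the bond to its new oxygen: the forecast of 1.30 Å for O3-H9 was 0.29 Å too long. On the position of the transition state: the blind forecast that the transition state would be central holds: the transition state is central.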